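On the nitrone `C1CC1[N+:3](=[CH2:5])[O-:4]` a cyclopropyl group sits on N3, and N3 also holds O4 and the methylene end C5. As drawn, N3 bears a positive formal charge, O4 bears a negative one, and C5-N3 is a double bond. On the partner `CC(=O)[C:9]#[CH:8]` an acetyl group sits on C9, so the carbonyl carbon stands directly next to that alkyne carbon. C8 is the terminal carbon and carries one hydrogen, and C8-C9 is a triple bond. The product is drawn as `CC(=O)[C:9]1=[CH:8][CH2:5][N:3](C2CC2)[O:4]1`.

Setting the two sides of the reaction next to each other, one can trace what has to happen. The product holds a ring of five atoms, one oxygen, one nitrogen and three carbons. Going round it, O4 is bonded to N3, N3 to C5, C5 to C8, C8 to C9, and C9 back to O4. Two bonds form. C5-C8 is a new bond between the methylene end of the nitrone and the terminal alkyne carbon. O4-C9 is a new bond between the oxygen of the nitrone and the carbon that bears the acetyl group. C5-N3 drops to a single bond, and C8-C9 is drawn as a double bond in the product. The drawing also fixes the orientation of the partners: the acetyl group ends up on the ring carbon bonded to O4, and the hydrogen-bearing C8 lies between C9 and the methylene carbon C5. The cyclopropyl group stays on N3, which in the product is a neutral nitrogen with three single bonds, and the formal charges of the nitrone are gone. The step runs through a saddle point at which the reacting atoms form a ring of five atoms.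

Each number in a solvent rests on single points at the gas-phase geometries, in electronic energy at B3LYP-D3(BJ)/def2-SVP, and is set against the gas phase; the barrier is counted from the complex of the two partners; up to 0.5 kcal/mol counts as about the same. For this saddle point the calculation gives a barrier of 9.9 kcal/mol in the gas phase. For acetonitrile, the conductor-like model lowers the barrier by 0.1 kcal/mol; SMD lowers it by 0.6 kcal/mol: the first counts as about the same as in the gas phase. For toluene, the conductor-like model leaves the barrier unchanged to the tenth of a kcal/mol; SMD lowers it by 0.4 kcal/mol: both count as about the same as in the gas phase. Acetonitrile and toluene leave the barrier about where the other does, 0.1 kcal/mol apart, both in the conductor-like model. The charges are IAO charges. The labelled atoms are N3, O4 and C5 of the nitrone and C8 and C9 of the alkyne partner, and at them C5-C8 and O4-C9 form, C5-N3 drops to a single bond, and C8-C9, a triple bond as drawn, becomes a double bond. At the transition state the labelled atoms bear 0.19 e less charge, signs aside, than at the reactant end of the path. Take 100 steps computed alike whose labelled atoms bear over 0.10 e less charge, signs aside, at the transition state: acetonitrile in the conductor-like model lowers the barrier in 31 of them, leaves it about the same in 38 and raises it in 31; this step is among the 38 with about the same barrier; in SMD acetonitrile lowers this step's barrier.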